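I start with the drawing: `C/[N+:6]([CH2-:3])=[CH:4]/c1ccc(F)cc1.C[CH:7]=[CH2:8]>>C[N:6]1[CH2:3][C@@H:7](C)[CH2:8][C@@H:4]1c1ccc(F)cc1`. The dipole is a chain of three atoms, C3, N6 and C4. N6 carries a methyl group. C4 carries the fluorophenyl ring. C3 is a bare methylene end. The alkene offers C7 and C8, and C8 is a bare methylene end too. C7 carries the group I care about. In one member it is methyl. In the other it is trifluoromethyl, in the partner `[CH2:8]=[CH:7]C(F)(F)F`. That puts the change directly on an atom that gains a bond. C4-C8 and C3-C7 are the two bonds that form, and a ring of five atoms closes.

Now the forecast from these structures. The forecaster expected the dipole to act as a nucleophile toward the alkene. It reasoned that the methyl group would raise the alkene's empty orbital slightly. It reasoned that the trifluoromethyl group would lower that orbital considerably. That shift should give the trifluoromethyl member the clearly lower barrier. The forecaster guessed a size for the difference as well.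

For the energies: here the level is ωB97M-V/def2-TZVP//B3LYP-D3(BJ)/def2-SVP in the gas phase, energies are told in electronic energy and a barrier is measured from the separated molecules, save where something else is named. On the order of the two barriers, the blind forecast that the trifluoromethyl member would have the lower barrier holds: the barrier in electronic energy above the separated molecules at ωB97M-V/def2-TZVP//B3LYP-D3(BJ)/def2-SVP in the gas phase for the methyl member, 3.2 kcal/mol, is higher than that for the trifluoromethyl member, -4.4 kcal/mol. The blind forecast of 4.0 kcal/mol for the gap by which the trifluoromethyl member would lie below the other, both barriers taken in electronic energy above the separated molecules at ωB97M-V/def2-TZVP//B3LYP-D3(BJ)/def2-SVP in the gas phase, came out 3.6 kcal/mol too small. In the calculation, the barrier in electronic energy above the separated molecules at ωB97M-V/def2-TZVP//B3LYP-D3(BJ)/def2-SVP in the gas phase of the trifluoromethyl member lies 7.6 kcal/mol below that of the methyl member.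

I commit to the barriers and look at the endo transition state of each member. I take the bond on the changed atom, C3-C7. Charges are IAO charges and bond orders are Wiberg bond orders in the IAO basis, at B3LYP-D3(BJ)/def2-SVP. In the optimised structures, C3-C7 at the transition state of the methyl member, 2.35 Å, is shorter than that bond at the transition state of the trifluoromethyl member, 2.47 Å. The other new bond is C4-C8. It ends on C8, next to the changed atom. Across the pair, the two members are about the same in the C4-C8 distance, the charge on C4 and the charge on C3, all at the transition state.

Now each member on its own. For the methyl member, C4-C8 at the transition state of the methyl member, 2.48 Å, is longer than C3-C7, 2.35 Å. As for progress there, at the transition state of the methyl member, C3-C7 and C4-C8 are about equally far along. The trifluoromethyl member comes next: C4-C8 at the transition state of the trifluoromethyl member, 2.46 Å, and C3-C7, 2.47 Å, are about the same. I check progress here too: at the transition state of the trifluoromethyl member, C4-C8 and C3-C7 are about equally far along. Where on the path do these saddle points sit? The transition state is early in both members.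

Charges next, on the two alkene carbons. I begin at the changed atom: the charge on C7 at the transition state of the methyl member, -0.14 e, is more positive than that at the transition state of the trifluoromethyl member, -0.24 e. On its neighbour, the charge on C8 at the transition state of the trifluoromethyl member, -0.29 e, is more positive than that at the transition state of the methyl member, -0.32 e.

Where does the step end? Computed end to end, the reaction energy in electronic energy between the separate, relaxed molecules of the two sides at ωB97M-V/def2-TZVP//B3LYP-D3(BJ)/def2-SVP in the gas phase for the trifluoromethyl member, -77.0 kcal/mol, is lower than that for the methyl member, -72.1 kcal/mol.

One question remains. Does the barrier go with the C3-C7 distance at the transition state in this pair?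

In this pair the lower barrier in electronic energy above the separated molecules at ωB97M-V/def2-TZVP//B3LYP-D3(BJ)/def2-SVP in the gas phase goes with the longer C3-C7 distance at the transition state.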